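Which number is "the barrier" of this step, when one saddle point can be quoted in several ways?

Begin with what the drawing shows: `N#Cc1ccc([N:5]=[N+:4]=[N-:7])cc1.FC(F)C[C:3]#[CH:8]>>N#Cc1ccc(-[n:5]2[n:4][n:7][cH:8][c:3]2CC(F)F)cc1`. In the azide, N5 carries the aryl ring with its para cyano group, N4 stands in the middle of the chain, and N7 stands at its end. In the alkyne, C3 carries the difluoroethyl group and C8 bears a hydrogen. As drawn, from left to right, this step is a 1,3-dipolar cycloaddition of an azide to an alkyne. The new bonds are N5-C3 and N7-C8. The product holds a five-membered ring of three nitrogens and two carbons, and the aryl ring and the difluoroethyl group stand on neighbouring ring atoms.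

What would one expect from these structures alone? The forecaster reasoned that the cyano group would pull electron density from the azide. It expected the difluoroethyl group to lower the alkyne orbitals somewhat, and it judged that neither partner would be activated toward the other. The forecaster assumed that the neighbouring aryl and difluoroethyl groups would make the transition state harder to reach. It expected a less favourable electronic pairing on this path as well, so it expected both effects to raise the barrier. The forecaster reasoned that exchanging two pi bonds for two sigma bonds would release energy. It thought the cyano and difluoroethyl groups would act as spectators in that release. It expected the aryl and difluoroethyl groups in the product to trim the release slightly.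

Now for the number itself. The level is ωB97M-V/def2-TZVP//B3LYP-D3(BJ)/def2-SVP in the gas phase, the energies are given in electronic energy and a barrier is counted from the separated molecules, unless something else is named. The saddle point has a barrier of 19.8 kcal/mol above the separated molecules, in electronic energy at ωB97M-V/def2-TZVP//B3LYP-D3(BJ)/def2-SVP in the gas phase. The blind forecast of 26.0 kcal/mol for the barrier in electronic energy above the separated molecules at ωB97M-V/def2-TZVP//B3LYP-D3(BJ)/def2-SVP in the gas phase lies 6.2 kcal/mol over the calculated value.

With the zero-point correction, the step has a barrier of 20.4 kcal/mol above the separated molecules, in electronic energy with zero-point energy at ωB97M-V/def2-TZVP//B3LYP-D3(BJ)/def2-SVP in the gas phase. For the enthalpy, the figure is a barrier of 20.1 kcal/mol above the separated molecules, in enthalpy at ωB97M-V/def2-TZVP//B3LYP-D3(BJ)/def2-SVP in the gas phase.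

The free energy of activation is the difference in free energy between the transition state and the separated reactants, taken at a chosen temperature and standard state. The calculation finds a barrier of 32.3 kcal/mol above the separated molecules, in free energy (harmonic, 1 atm) at ωB97M-V/def2-TZVP//B3LYP-D3(BJ)/def2-SVP in the gas phase. Treating the low modes after Grimme gives a barrier of 33.8 kcal/mol above the separated molecules, in free energy (low modes after Grimme, 1 atm) at ωB97M-V/def2-TZVP//B3LYP-D3(BJ)/def2-SVP in the gas phase. With harmonic modes and the other standard state, the value is a barrier of 30.4 kcal/mol above the separated molecules, in free energy (harmonic, 1 M) at ωB97M-V/def2-TZVP//B3LYP-D3(BJ)/def2-SVP in the gas phase. Low modes after Grimme at that same standard state give a barrier of 32.0 kcal/mol above the separated molecules, in free energy (low modes after Grimme, 1 M) at ωB97M-V/def2-TZVP//B3LYP-D3(BJ)/def2-SVP in the gas phase.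

Now to where the step leads. The path ends with a -64.5 kcal/mol reaction energy between the minima at the two ends of the path, in electronic energy at ωB97M-V/def2-TZVP//B3LYP-D3(BJ)/def2-SVP in the gas phase. The calculation also gives a -63.1 kcal/mol reaction energy between the minima at the two ends of the path, in electronic energy at B3LYP-D3(BJ)/def2-SVP in the gas phase. The two sides show a -69.8 kcal/mol reaction energy between the separate, relaxed molecules of the two sides, in electronic energy at ωB97M-V/def2-TZVP//B3LYP-D3(BJ)/def2-SVP in the gas phase. The blind forecast of -64.0 kcal/mol for the reaction energy in electronic energy between the separate, relaxed molecules of the two sides at ωB97M-V/def2-TZVP//B3LYP-D3(BJ)/def2-SVP in the gas phase lies 5.8 kcal/mol over the calculated value.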